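`CCC[C@@:9]1(C)[CH2:5][C:7](=O)[O:4]1>>CCC[C:9](C)=[CH2:5].O=[C:7]=[O:4]`

`C[C@@:9]1(c2cccc(Cl)c2)[CH2:5][C:7](=O)[O:4]1>>C[C:9](c1cccc(Cl)c1)=[CH2:5].O=[C:7]=[O:4]`

As drawn, from left to right, either reaction is a loss of carbon dioxide from a beta-lactone ([2+2] cycloreversion to an alkene).

The single change between the two structures is the group on C9: a propyl chain in the propyl member, a 3-chlorophenyl ring in the 3-chlorophenyl member. Each reactant is a four-membered ring of three carbons and one oxygen. Going round it, O4 is bonded to C9, C9 to C5, C5 to C7 and C7 back to O4. C7 is the carbonyl carbon of the cyclic ester and carries a doubly bonded oxygen outside the ring; C5 is a methylene carbon; C9 bears a methyl group and the varied group besides its two ring bonds. In both members C5-C7 breaks and C9-O4 breaks, and the ring opens into two fragments. C5-C9 rises to a double bond, and O4-C7 rises to a double bond. The varied group is bonded directly to C9, an atom that loses its bond to O4. The propyl chain joins C9 through its terminal carbon; the aryl ring joins C9 through one ring carbon, and its chlorine stands meta to that carbon. The products are carbon dioxide, built from C7, O4 and the carbonyl oxygen, and an alkene with a methylene end at C5 and, at C9, the methyl group and the varied group.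

Two barriers that lie 1.0 kcal/mol or less apart count as too close to call; for either member a barrier is the height above the reactant at its lowest located minimum; all barriers here are electronic energies from one level, B3LYP-D3(BJ)/def2-SVP; the energies in both media rest on the geometries optimised in the gas phase.

In the gas phase the calculation gives 33.5 kcal/mol for the propyl member and 31.5 kcal/mol for the 3-chlorophenyl member: the two lie 2.0 kcal/mol apart, and the 3-chlorophenyl member has the lower barrier.

In a conductor-like polarizable continuum model of acetonitrile, the propyl member has a barrier of 28.9 kcal/mol and the 3-chlorophenyl member one of 25.3 kcal/mol: the two lie 3.6 kcal/mol apart, and the 3-chlorophenyl member has the lower barrier.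

The propyl member's barrier moves by -4.6 kcal/mol from the gas phase to the conductor-like model of acetonitrile, the 3-chlorophenyl member's by -6.2 kcal/mol; with its sign, as the 3-chlorophenyl member's barrier less the propyl member's, the gap reads -2.0 kcal/mol and then -3.6 kcal/mol: a move of 1.6 kcal/mol.

Over 196 counted pairs, made of 106 reactions of this class, the sizes of the moves have these medians: 4.3 kcal/mol for a barrier, 1.4 kcal/mol for a gap; for eight of ten gaps the move is 3.1 kcal/mol or less; among the 151 pairs with a called gap in the gas phase the order is the same in the conductor-like model of acetonitrile for 140, the other way round for none and too close to call for 11; the count takes in this pair too.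

If a further pair of this class is in question, the gap in the conductor-like model of acetonitrile is estimated as the gap in the gas phase, plus or minus 3.1 kcal/mol in eight cases of ten; a single barrier is another matter: its median move, 4.3 kcal/mol, is at least twice the gap's, 1.4 kcal/mol; the 3.1 kcal/mol comes from the spread of the gaps' moves and says nothing of the error of the continuum model.

Here the gap moves by 1.6 kcal/mol, which is within the allowance of 3.1 kcal/mol; the pair's order holds: the 3-chlorophenyl member has the lower barrier in the gas phase and in the conductor-like model of acetonitrile.

How often such an estimate holds was counted on some computed cases of the class; for further cases it may hold less often.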